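Bonds to make and break in `C[C:2]([O:8][CH2:6][C:3](CC#N)=[CH2:1])=[S:5]>>C[C:2](=[O:8])[S:5][CH2:1][C:3](CC#N)=[CH2:6]`: S5-C1 forms and O8-C6 breaks. The starting material is an allyl thionoacetate, with the allyl part joined through oxygen. C2 is the thiocarbonyl carbon: it carries a methyl group, a double bond to S5 and a single bond to O8. O8 links C2 to the methylene carbon C6, and C6 is joined to C3, the middle carbon of the allyl part. C3 holds a double bond to the terminal methylene C1 and bears a cyanomethyl group, a methylene carrying a cyano group. The atoms S5, C2, O8, C6, C3 and C1 make up a ring of six atoms at the transition state. In the same step C2-O8 rises to a double bond, S5-C2 drops to a single bond, C6-C3 rises to a double bond and C3-C1 drops to a single bond. The product is an allyl thioacetate joined through sulfur, with a carbonyl group at C2 and a terminal methylene at C6.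

Of this reaction's class 34 reactions are computed by us and summarised on a card (the numbers of one class's reactions, counted together); each is, as drawn, a [3,3] rearrangement of an O-allylic thiono compound to the S-allylic thiolo compound, drawn as one step; these reactions all start from an O-allyl thionoacetate with a group on the middle carbon of the allyl part; of each the card counts the path that passes through a chair-shaped saddle point. Energies are electronic energies at ωB97M-V/def2-TZVP//B3LYP-D3(BJ)/def2-SVP in the gas phase; a barrier counts from the minimum at the reactant end of the path. From 32.5 kcal/mol to 35.9 kcal/mol run the middle eight tenths of the card's barriers; the median of all is 33.3 kcal/mol. For a member left out, the estimate by the others' median lies 1.5 kcal/mol from its calculated barrier on the mean; it comes within two kcal/mol for 76% of the members. Estimated from the other members alone, this reaction's barrier is 33.2 kcal/mol. This reaction's barrier from the calculation itself is 33.5 kcal/mol. This reaction's barrier falls inside the span of eight of ten of the card's barriers. Estimate and calculation lie 0.3 kcal/mol apart, the estimate too low; on the mean the card errs by 1.5 kcal/mol, so this miss is the smaller. At the saddle point, for S5-C1 eight of ten of the card's reactions have 2.55 Å to 2.63 Å, the card estimates 2.59 Å, and the calculation gives 2.58 Å; for O8-C6 eight of ten of the card's reactions have 1.88 Å to 1.91 Å, the card estimates 1.89 Å, and the calculation gives 1.88 Å.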